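The bonds made and broken here are read by their atom labels from the reaction as drawn, `COC(=O)[c:4]1c(=O)o[cH:6][cH:1][cH:3]1.C/[CH:7]=[CH:2]/Br>>COC(=O)[C@:4]12C(=O)O[C@H:6]([CH:1]=[CH:3]1)[C@@H:7](C)[C@@H:2]2Br`. As drawn, from left to right, this step is a Diels-Alder reaction of a 2-pyrone with an alkene. On the left stands `COC(=O)[c:4]1c(=O)o[cH:6][cH:1][cH:3]1`, a six-membered unsaturated lactone whose ring holds one oxygen atom and five carbon atoms; beside it stands `C/[CH:7]=[CH:2]/Br`, an open-chain alkene with C2 and C7 as its two doubly bonded carbons. On the right stands one molecule, `COC(=O)[C@:4]12C(=O)O[C@H:6]([CH:1]=[CH:3]1)[C@@H:7](C)[C@@H:2]2Br`, a bridged bicyclic lactone. Two new carbon-carbon sigma bonds are drawn on the product side: C4-C2 forms and C6-C7 forms. No sigma bond is gone. The drawn double bonds change places: C2-C7 drops to a single bond, C4-C3 drops to a single bond, C1-C6 drops to a single bond, and C3-C1 rises to a double bond. C4 carries the methyl ester group and is joined in the ring to the lactone carbonyl carbon; it bears no hydrogen, and on the product side it is a quaternary carbon. C6 is the ring carbon bound to the lactone oxygen. C2 carries the bromine atom and C7 the methyl group, and these two substituents stand trans across the double bond of the alkene. C4, C6, C7 and C2 are all stereocentres in the product, each drawn with one defined configuration. C4 and C6 are the bridgeheads, linked by three bridges: the C3-C1 alkene unit, the lactone unit, and the C2-C7 unit. The two reaction energies told here are taken between the separate, relaxed molecules of the two sides, as the product side's energy less the reactant side's; the geometries, the harmonic frequencies and the energies all come from one level, B3LYP-D3(BJ)/def2-SVP in the gas phase; in this class two molecules become one; 298.15 K, every species an ideal gas at 1 atm. The electronic reaction energy of this step, -26.8 kcal/mol, becomes -7.5 kcal/mol in free energy: the correction amounts to +19.3 kcal/mol. +16.0 kcal/mol is the entropy term by itself: two freely moving molecules have become one, which trades translation and rotation for vibration; the rest of the correction, +3.3 kcal/mol, is zero-point energy and thermal enthalpy. Taking every class together, over 22,021 computed steps in which two molecules become one, none larger than 28 non-hydrogen atoms, the corrections have their median at +18.1 kcal/mol; +16.1 kcal/mol to +19.7 kcal/mol holds four in five; where no class is known, add 18.1 kcal/mol to the electronic reaction energy and keep a margin of 2.0 kcal/mol. The margin is too narrow for some kinds of joining, though, whose correction is only about 15 kcal/mol. Within the class, over 317 counted steps, the correction has its median at +18.8 kcal/mol; +18.1 kcal/mol to +19.5 kcal/mol holds four of five; this step's own correction lies inside that range. Knowing the class sharpens the estimate: add 18.8 kcal/mol to the electronic reaction energy of a further step to reach the one in free energy, margin 0.7 kcal/mol, as far as that range reaches from the median; both margins are on the correction between the two kinds of energy, neither on the level's own error. On this step, by the count of molecules alone, -26.8 kcal/mol plus 18.1 kcal/mol gives -8.7 kcal/mol, 1.2 kcal/mol from the computed -7.5 kcal/mol: inside the count's margin of 2.0 kcal/mol. Worked with the class's median, -26.8 kcal/mol plus 18.8 kcal/mol comes to -8.0 kcal/mol, 0.5 kcal/mol from the computed -7.5 kcal/mol, inside the class's margin of 0.7 kcal/mol; on this step the class's rule is the closer of the two.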